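`C=[N:5][C:2](=O)C[C:7](N)=[O:3]`

Which bonds are made and broken among N5, C2, C7 and O3 in `C=[N:5][C:2](=O)C[C:7](N)=[O:3]>>C=[N:5][C:7]1(N)C[C:2](=O)[O:3]1`, and what barrier does that exchange carry?

A carbon-nitrogen bond forms, a carbon-oxygen bond forms, a carbon-nitrogen bond breaks and a carbon-oxygen double bond becomes a single bond: this pattern the step shares with the other members of its class, steps that start from one molecule, all from two public data sets, all recomputed at one level. Membership goes by the changing bonds and by which of them share an atom, not by what else the molecule bears; the largest member has 9 non-hydrogen atoms.

The bonds to be made are C7-N5 and C2-O3; C2-N5 breaks, and C7-O3 drops to a single bond. The reactant is one open-chain molecule, drawn without formal charges. At one end a methylene carbon is double-bonded to N5, and N5 is single-bonded to C2. C2 bears a carbonyl oxygen and is joined through a second methylene carbon to C7. C7 bears an amino group and is double-bonded to O3, which gives an amide group at the other end of the chain. At the saddle point the reacting atoms C2, N5, C7 and O3 form a ring of four atoms. What is new in the product is a four-membered ring of C2, O3, C7 and the methylene carbon that links C2 and C7. C7 now bears the amino group, N5 and O3, all by single bonds. C2 now bears O3 in place of N5, beside its carbonyl oxygen.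

The two barriers told here count from the minimum at the reactant end of the path; in this class one molecule passes through the saddle point; all at B3LYP-D3(BJ)/def2-SVP in the gas phase, the geometries and harmonic frequencies too. No vibration is ever at rest; what all of them keep at absolute zero is the zero-point energy, and its change enters the barrier. This step's barrier is 75.4 kcal/mol in electronic energy and 73.8 kcal/mol with zero-point energy: a correction of -1.6 kcal/mol. -1.8 kcal/mol is the median correction over 104 of the class's steps, and -3.2 kcal/mol to -0.8 kcal/mol holds four in five of them; the step told here lies inside that range. On a further step of the class take 1.8 kcal/mol off the electronic barrier and keep a margin of 1.4 kcal/mol: that held in at least four of five counted steps. What the median correction gives here, 73.6 kcal/mol, misses the computed 73.8 kcal/mol by 0.2 kcal/mol: inside the margin.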